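`O=c1o[cH:5][cH:4][cH:2][cH:7]1.O=[N+]([O-])c1ccc([C:1]#[CH:6])cc1`

Two bonds have to be made in this step, C7-C6 and C5-C1, and as drawn none has to be broken. Here is the reaction, with those labels on the atoms: `O=c1o[cH:5][cH:4][cH:2][cH:7]1.O=[N+]([O-])c1ccc([C:1]#[CH:6])cc1>>O=C1O[C@@H:5]2[CH:4]=[CH:2][C@H:7]1[CH:6]=[C:1]2c1ccc([N+](=O)[O-])cc1`. As drawn, from left to right, this step is a Diels-Alder reaction of a 2-pyrone with an alkyne.

Take the two partners in turn. The molecule `O=c1[cH:7][cH:2][cH:4][cH:5]o1` is a six-membered ring holding one oxygen atom, with a carbonyl group next to that oxygen. Walk round the ring from the oxygen and you meet C5, C4, C2 and C7, and C7 is bonded to the carbonyl carbon. So C5 and C7 are the two ring carbons that flank the ester group. The other partner, `[CH:6]#[C:1]c1ccc([N+](=O)[O-])cc1`, is a benzene ring with a nitro group opposite a carbon-carbon triple bond. C1 is the alkyne carbon attached to that ring, and C6 is the alkyne carbon that bears hydrogen.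

Now join them up: C7 bonds to C6, and C5 bonds to C1. In `O=C1O[C@@H:5]2[CH:4]=[CH:2][C@H:7]1[CH:6]=[C:1]2c1ccc([N+](=O)[O-])cc1`, you can see the ester group spanning C5 and C7 as a bridge, and the aryl ring stays on C1. Look at what else the drawing asks for. Write the pyrone ring with double bonds at C4-C5 and C7-C2. Each of these drops to a single bond, C2-C4 rises to a double bond, and C6-C1 drops from a triple bond to a double bond.

You need two conventions before we go on. For the energies, barriers are counted from the complex of the two partners; unless something else is named they are given in electronic energy, in the gas phase, at B3LYP-D3(BJ)/def2-SVP. As for the bonds, bond orders are Wiberg bond orders in the IAO basis.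

Now the path itself. Along the path the bonds change in one stage. Where does the transition state lie? The transition state lies at 41% of the stretch of the path in which the bonds change. What do C7-C6 and C5-C1 look like at that position? 41% into the stretch of the path in which the bonds change, the electronic energy at B3LYP-D3(BJ)/def2-SVP in the gas phase stands at 26.2 kcal/mol above the complex of the two partners; C7-C6 is 2.07 Å long (bond order 0.42), C5-C1 is 2.36 Å long (0.26).

How high is the climb? The calculation gives a barrier in electronic energy above the complex of the two partners at B3LYP-D3(BJ)/def2-SVP in the gas phase that comes to 26.2 kcal/mol. Beside it stands a barrier in electronic energy above the complex of the two partners at ωB97M-V/def2-TZVP//B3LYP-D3(BJ)/def2-SVP in the gas phase that comes to 29.0 kcal/mol.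

How far have the two forming bonds come at the transition state? The two forming bonds have made 35% of their change in bond order at the transition state, on average: by that measure (under 40% early, over 60% late) it is early; where it lies on the way, in per cent of the stretch, is another measure.

Now take C7-C6 and C5-C1 once more, at a point you reach on the other side of the saddle: 96% into the stretch of the path in which the bonds change, the electronic energy at B3LYP-D3(BJ)/def2-SVP in the gas phase stands at 15.0 kcal/mol below the complex of the two partners; C7-C6 is 1.58 Å long (bond order 0.95), C5-C1 is 1.68 Å long (0.89). At 96% of that stretch the path is not yet at its end: the energy there lies 13.6 kcal/mol above the minimum at the product end of the path. Across the whole step you have a reaction energy of -28.6 kcal/mol in electronic energy between the minima at the two ends of the path at B3LYP-D3(BJ)/def2-SVP in the gas phase.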